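A: The problem: take the rearrangement `[H]/N=[C:5](\N)[N:2](O)/[C:8](C)=[N:6]\[H]>>[H]/N=[C:5](\N)[NH:6]/[C:8](C)=[N:2]/O`. Barriers are counted from the reactant as the data set optimised it on its own; unless something else is named they are given in electronic energy, in the gas phase, at B3LYP-D3/TZVP. The energies are the RGD1 data set's own, at B3LYP-D3/TZVP; the set assigned the saddle point to this reaction with a trained classifier and reports no path followed from it at a DFT level; bond orders and charges are ours, at B3LYP-D3(BJ)/def2-SVP on the data set's geometries. How high is the barrier in that convention, and where between the two sides does the transition state stand?

B: Read the structures for me. What is bonded to what in the reactant?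

A: N2 carries the hydroxyl group and is bonded to two carbons, C5 and C8. C5 is the carbon with an amino group and an imine nitrogen. C8 bears the methyl group and is doubly bonded to N6, which holds one hydrogen.

B: And in the product?

A: C5 keeps its amino and imine groups but is now attached to N6. So C5-N6 forms and N2-C5 breaks. As drawn, N2-C8 rises to a double bond, and C8-N6 drops to a single bond. The hydroxyl group stays on N2, which now belongs to an oxime unit.

B: Which atoms make up the reacting ring, then?

A: C5, N2, C8 and N6: a ring of four atoms, with C5 held between the two nitrogens.

B: How long are the two bonds to C5 at the saddle point?

A: The calculation gives lengths of 1.87 Å for C5-N6 and 1.79 Å for N2-C5 at the transition state.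

B: Lengths alone do not say how much bonding there is. What do the bond orders show?

A: A word on terms: by bond order is meant the Wiberg bond order in the IAO basis, by charge the IAO charge, at B3LYP-D3(BJ)/def2-SVP on the data set's geometries. The calculation gives a C5-N6 bond order of 0.46 at the transition state and an N2-C5 bond order of 0.52.

B: And the two bonds to C8 that swap their character?

A: There the calculation gives an N2-C8 bond order of 1.37 and a C8-N6 bond order of 1.50.

B: How far has each bond to C5 come?

A: On that, C5-N6 has made 42% of its change in bond order, and N2-C5 has made 52% of its change in bond order. Averaged, on average the two forming and breaking bonds stand at 47% of their change in bond order.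

B: What position does that give the transition state?

A: By the calculation, the transition state is central.

B: Now the energy. How high is the climb through a four-membered ring of this kind?

A: The calculation gives a barrier of 48.6 kcal/mol in electronic energy at B3LYP-D3/TZVP in the gas phase (above the reactant as the data set optimised it on its own).

B: Which side is the more stable one?

A: The calculation gives a reaction energy of -10.2 kcal/mol in electronic energy at B3LYP-D3/TZVP in the gas phase (between the molecules of the two sides, each as the data set optimised it on its own).

B: And the way back?

A: For that the calculation gives a reverse barrier of 58.8 kcal/mol in electronic energy at B3LYP-D3/TZVP in the gas phase (above the product as the data set optimised it on its own).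

The answer: a barrier of 48.6 kcal/mol in electronic energy at B3LYP-D3/TZVP in the gas phase (above the reactant as the data set optimised it on its own); a central transition state.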